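In `C[N:4]1C[C:1](N)=[CH:6]C[C:5]1=O>>C[N:4]1C[C@@:1]1(N)[C@H:6]1C[C:5]1=O`, C1 carries an amino group, N4 a methyl group and C5 a carbonyl oxygen, while C6 carries one hydrogen. In this step a carbon-carbon bond forms, a carbon-nitrogen bond forms, a carbon-nitrogen bond breaks and a carbon-carbon double bond becomes a single bond; the steps of its class, steps that start from one molecule, taken from two public data sets and computed anew, all share this pattern of bonds between the same elements. In the steps of one class the same bonds change and the same ones share an atom; the members have at most 10 non-hydrogen atoms. The reactant is a six-membered cyclic amide, with N4-C5 as its amide bond and C1-C6 as its carbon-carbon double bond; one methylene group links N4 to C1, and another links C6 to C5. N4-C5 breaks, and the six-membered ring opens. At the saddle point the reacting atoms N4, C1, C6 and C5 form a ring of four atoms. In the product `C[N:4]1C[C@@:1]1(N)[C@H:6]1C[C:5]1=O`, N4-C1 is a new bond that closes an aziridine ring of three atoms with the methylene group on N4, and C5-C6 is a new bond that closes a cyclopropanone ring of three atoms with the methylene group on C5. C1-C6 drops to a single bond and is the link between these two rings. C1 now bears the amino group, N4, C6 and a methylene group; C6 bears one hydrogen, C1, C5 and a methylene group; N4 bears the methyl group, C1 and a methylene group; and C5 bears the carbonyl oxygen, C6 and a methylene group. Geometries from B3LYP-D3(BJ)/def2-SVP; on them electronic energies in the gas phase, barriers from the minimum at the reactant end of the path. 95.8 kcal/mol at M06-2X/def2-TZVP, 95.3 kcal/mol at ωB97M-V/def2-TZVP: this step's barrier moves by -0.5 kcal/mol between the two. In its class, 182 steps computed alike, the same change comes to -1.1 kcal/mol in the median and to between -2.2 kcal/mol and -0.2 kcal/mol in eight of ten: this step lies inside that span. For a next step computed alike expect the barrier at ωB97M-V/def2-TZVP within 1.1 kcal/mol of its barrier at M06-2X/def2-TZVP plus the class's median: in the class itself that held for eight of ten or more of the steps. If nothing is added, this step's barrier at M06-2X/def2-TZVP is 0.5 kcal/mol off the one at ωB97M-V/def2-TZVP; the sum with the median, 94.7 kcal/mol, is 0.6 kcal/mol off, within the allowance; here the barrier at M06-2X/def2-TZVP taken as it is lies nearer than the sum. This step belongs to the 182 steps counted.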